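`O=[N+]([O-])/[CH:2]=[CH:8]/[CH:3]=[CH2:9].FC(F)[CH:7]=[O:4]`

What happens to the barrier and to the transition state when a hydrogen on C2 of a diene gives way to a nitro group? Let us draw the nitro member on the board: `O=[N+]([O-])/[CH:2]=[CH:8]/[CH:3]=[CH2:9].FC(F)[CH:7]=[O:4]>>O=[N+]([O-])[C@@H:2]1[CH:8]=[CH:3][CH2:9][C@H:7](C(F)F)[O:4]1`. The diene `[CH2:9]=[CH:3]/[CH:8]=[CH:2]/[N+](=O)[O-]` carries the nitro group on C2, at one end of its chain, and C9 is the methylene end at the other. The aldehyde `[O:4]=[CH:7]C(F)F` brings C7 and O4, with a difluoromethyl group on C7.

C9-C7 and C2-O4 are the two bonds that form. Walking around the drawn product, C2, C8, C3, C9, C7 and O4 make a ring of six atoms. C3-C8 rises to a double bond, while C9-C3, C8-C2 and C7-O4 each drop to a single bond. The hydrogen member is `[CH2:9]=[CH:3][CH:8]=[CH2:2].FC(F)[CH:7]=[O:4]>>FC(F)[C@@H:7]1[CH2:9][CH:3]=[CH:8][CH2:2][O:4]1`, with the plain diene `[CH2:9]=[CH:3][CH:8]=[CH2:2]` meeting the same aldehyde. The one change sits on C2, an atom that gains a bond.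

That leaves us with open questions. Does the barrier move, and in which direction? Does the bond at C2 respond to the change, or the bond at the methylene end, or both?

We need energies now, and energies are given in electronic energy at ωB97M-V/def2-TZVP//B3LYP-D3(BJ)/def2-SVP in the gas phase and a barrier is counted from the separated molecules, unless something else is named. In the calculation, from the hydrogen member to the nitro member the barrier in electronic energy above the separated molecules at ωB97M-V/def2-TZVP//B3LYP-D3(BJ)/def2-SVP in the gas phase goes up by 2.9 kcal/mol, from 19.5 kcal/mol to 22.4 kcal/mol.

Now we look at each transition state, both endo, with the reacting atoms in a ring of six atoms. To speak of how far a bond has come, we note that by bond order is meant the Wiberg bond order in the IAO basis, at B3LYP-D3(BJ)/def2-SVP. The nitro group stands on C2. The bond to ask about is C2-O4, and then C9-C7. How far has each come in the two members? Setting the pair side by side, the two members are about the same in the mean share of their change in bond order that the two forming bonds have made, the share of its change in bond order that C9-C7 has made and the share of its change in bond order that C2-O4 has made, all at the transition state. Inside the nitro member, C9-C7 is further along than C2-O4 at the transition state of the nitro member.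

Where do the saddle points stand on the path? The transition state is early in both members. How evenly do the two new bonds develop? The synchronicity at the transition state of the hydrogen member, 0.82, is larger than that at the transition state of the nitro member, 0.75.

Where does the step end? With `O=[N+]([O-])[C@@H]1C=CC[C@H](C(F)F)O1` as one product and `FC(F)[C@@H]1CC=CCO1` as the other, the reaction energy in electronic energy between the separate, relaxed molecules of the two sides at ωB97M-V/def2-TZVP//B3LYP-D3(BJ)/def2-SVP in the gas phase for the hydrogen member, -33.9 kcal/mol, and that for the nitro member, -34.9 kcal/mol, are about the same.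

We close on the barrier, and here the barrier in electronic energy above the separated molecules at B3LYP-D3(BJ)/def2-SVP in the gas phase for the nitro member, 16.2 kcal/mol, is higher than that for the hydrogen member, 13.8 kcal/mol.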